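Read from the structures as drawn, the diene `C/[CH:4]=[CH:1]/[CH:9]=[CH:8]/Cl` carries a methyl group on one terminal carbon, C4, and a chlorine atom on the other, C8; the inner carbons C1 and C9 bear only hydrogen. The alkene `[CH2:7]=[CH:6]C(=O)NC` has an N-methyl amide group on C6, while C7 is an unsubstituted methylene end. With labels on the reacting atoms the step is `C/[CH:4]=[CH:1]/[CH:9]=[CH:8]/Cl.CNC(=O)[CH:6]=[CH2:7]>>CNC(=O)[C@H:6]1[C@@H:4](C)[CH:1]=[CH:9][C@@H:8](Cl)[CH2:7]1`.

Two bonds form. C4-C6 is a new bond that joins the methyl-bearing carbon to the amide-bearing carbon, and C8-C7 is a new bond that joins the chlorine-bearing carbon to the methylene end. C4-C1, C9-C8 and C6-C7 each drop to a single bond, and C1-C9 rises to a double bond. The product `CNC(=O)[C@@H:6]1[CH2:7][C@H:8](Cl)[CH:9]=[CH:1][C@@H:4]1C` is a cyclohexene with three stereocentres, at C6, C4 and C8. At the saddle point the reacting atoms form a ring of six atoms, with the diene s-cis and the approach endo. The saddle point and the minima on both sides were optimised at B3LYP-D3(BJ)/def2-SVP in the gas phase; every other level discussed below is a single point on those geometries.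

What remains open is quantitative. How high is the barrier at the geometry's own level, and what does each of the other levels give for it? How does the reaction energy come out at each? A convention is needed at this point: unless something else is named, an energy here is an electronic energy at B3LYP-D3(BJ)/def2-SVP in the gas phase, and a barrier is counted from the separated molecules.

For the optimisation level itself the calculation gives a barrier in electronic energy above the separated molecules at B3LYP-D3(BJ)/def2-SVP in the gas phase that comes to 10.6 kcal/mol. Beside it stands a reaction energy of -43.0 kcal/mol in electronic energy between the separate, relaxed molecules of the two sides at B3LYP-D3(BJ)/def2-SVP in the gas phase.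

The dispersion term can be taken out while the rest is kept, which leaves a barrier in electronic energy above the separated molecules at B3LYP/def2-SVP//B3LYP-D3(BJ)/def2-SVP in the gas phase that comes to 22.8 kcal/mol. Stated as a shift, at B3LYP-D3(BJ)/def2-SVP, in electronic energy, the D3(BJ) dispersion term lowers the barrier, counted from the separated molecules, by 12.2 kcal/mol. The corresponding single points yield a reaction energy of -32.4 kcal/mol in electronic energy between the separate, relaxed molecules of the two sides at B3LYP/def2-SVP//B3LYP-D3(BJ)/def2-SVP in the gas phase.

Next in the series, with another basis set, comes a barrier in electronic energy above the separated molecules at B3LYP/6-31G(d)//B3LYP-D3(BJ)/def2-SVP in the gas phase that comes to 23.3 kcal/mol. In this case, set against B3LYP-D3(BJ)/def2-SVP, B3LYP/6-31G(d)//B3LYP-D3(BJ)/def2-SVP raises the barrier, counted from the separated molecules, by 12.7 kcal/mol, both in electronic energy in the gas phase. The two sides are separated here by a reaction energy of -32.8 kcal/mol in electronic energy between the separate, relaxed molecules of the two sides at B3LYP/6-31G(d)//B3LYP-D3(BJ)/def2-SVP in the gas phase.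

Turning to the next level by name, the single points furnish a barrier in electronic energy above the separated molecules at PBE0-D3(BJ)/def2-SVP//B3LYP-D3(BJ)/def2-SVP in the gas phase that comes to 9.2 kcal/mol. Here, set against B3LYP-D3(BJ)/def2-SVP, PBE0-D3(BJ)/def2-SVP//B3LYP-D3(BJ)/def2-SVP lowers the barrier, counted from the separated molecules, by 1.5 kcal/mol, both in electronic energy in the gas phase. The companion value is a reaction energy of -52.4 kcal/mol in electronic energy between the separate, relaxed molecules of the two sides at PBE0-D3(BJ)/def2-SVP//B3LYP-D3(BJ)/def2-SVP in the gas phase.

The remaining level of the set returns a barrier in electronic energy above the separated molecules at ωB97M-V/def2-TZVP//B3LYP-D3(BJ)/def2-SVP in the gas phase that comes to 17.6 kcal/mol. Its reaction energy appears as a reaction energy of -45.3 kcal/mol in electronic energy between the separate, relaxed molecules of the two sides at ωB97M-V/def2-TZVP//B3LYP-D3(BJ)/def2-SVP in the gas phase. For the barrier, set against B3LYP-D3(BJ)/def2-SVP, ωB97M-V/def2-TZVP//B3LYP-D3(BJ)/def2-SVP raises the barrier, counted from the separated molecules, by 7.0 kcal/mol, both in electronic energy in the gas phase.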